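"Which number is 'the barrier' when a trimethylsilyl group moves around this ring?"

Let us begin with the drawing: `C[Si:7](C)(C)[C@H:1]1[CH:4]=[CH:6][CH:2]=[C:5]1C(F)F>>C[Si:7](C)(C)[C@@:5]1(C(F)F)[CH:1]=[CH:4][CH:6]=[CH:2]1`. On the left, the trimethylsilyl group sits on C1, a saturated ring carbon that also bears a hydrogen. Right next to it stands C5, which carries the difluoromethyl group. On the right, both groups sit on C5. So Si7-C1 breaks and Si7-C5 forms. Meanwhile C1-C4 and C2-C6 rise to double bonds, and C5-C2 and C6-C4 drop to single bonds.

As drawn, from left to right, this step is a [1,5]-sigmatropic shift of a silyl group around a cyclopentadiene ring.

What might one foresee from the structures alone? The forecaster reasoned that silicon should migrate easily as a large, polarizable atom able to accept extra coordination. It reasoned that the ring should carry some negative charge in the transition state. The difluoromethyl group on C5 was thought to stabilize that charge and nudge the barrier down. The forecaster expected the same group to make C5 harder for silicon to reach, pushing the barrier back up. For the end of the step, the forecaster reasoned that the difluoromethyl group should sit more comfortably on the double-bonded C5 of the reactant, mistakenly assuming some conjugation to the diene, where this saturated group allows only hyperconjugation. It expected two groups on one quaternary carbon to cost energy, and it expected the loss of the more substituted alkene to cost a little too. The product should therefore lie above the reactant.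

Now we need a convention. What follows is electronic energy at ωB97M-V/def2-TZVP on geometries from B3LYP-D3(BJ)/def2-SVP in the gas phase wherever nothing else is named, with each barrier counted from the reactant at its lowest located minimum.

The calculation arrives at a 15.3 kcal/mol barrier in electronic energy above the reactant at its lowest located minimum at ωB97M-V/def2-TZVP//B3LYP-D3(BJ)/def2-SVP in the gas phase. On the height of this climb, the blind forecast of 15.0 kcal/mol for the barrier in electronic energy above the reactant at its lowest located minimum at ωB97M-V/def2-TZVP//B3LYP-D3(BJ)/def2-SVP in the gas phase lies 0.3 kcal/mol under the calculated value and counts as a hit.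

That is only the first of several kinds of energy. Zero-point energy is the vibrational energy that a molecule keeps even in its lowest quantum state. With it included, the saddle point stands at a 15.2 kcal/mol barrier in electronic energy with zero-point energy above the reactant at its lowest located minimum at ωB97M-V/def2-TZVP//B3LYP-D3(BJ)/def2-SVP in the gas phase. Going from electronic energy to electronic energy with zero-point energy at B3LYP-D3(BJ)/def2-SVP in the gas phase moves the barrier, counted from the reactant at its lowest located minimum, by 0.1 kcal/mol, which counts as about the same.

Enthalpy comes next, as a 14.7 kcal/mol barrier in enthalpy above the reactant at its lowest located minimum at ωB97M-V/def2-TZVP//B3LYP-D3(BJ)/def2-SVP in the gas phase. Going from electronic energy to enthalpy at B3LYP-D3(BJ)/def2-SVP in the gas phase moves the barrier, counted from the reactant at its lowest located minimum, by 0.6 kcal/mol, which counts as about the same.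

The free energy gives a 16.4 kcal/mol barrier in free energy (harmonic, 1 atm) above the reactant at its lowest located minimum at ωB97M-V/def2-TZVP//B3LYP-D3(BJ)/def2-SVP in the gas phase. Going from electronic energy to free energy (harmonic, 1 atm) at B3LYP-D3(BJ)/def2-SVP in the gas phase raises the barrier, counted from the reactant at its lowest located minimum, by 1.1 kcal/mol.

Treating the low modes separately yields a 16.1 kcal/mol barrier in free energy (low modes after Grimme, 1 atm) above the reactant at its lowest located minimum at ωB97M-V/def2-TZVP//B3LYP-D3(BJ)/def2-SVP in the gas phase. Going from electronic energy to free energy (low modes after Grimme, 1 atm) at B3LYP-D3(BJ)/def2-SVP in the gas phase moves the barrier, counted from the reactant at its lowest located minimum, by 0.8 kcal/mol, which counts as about the same.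

The other standard state brings a 16.4 kcal/mol barrier in free energy (harmonic, 1 M) above the reactant at its lowest located minimum at ωB97M-V/def2-TZVP//B3LYP-D3(BJ)/def2-SVP in the gas phase and a 16.1 kcal/mol barrier in free energy (low modes after Grimme, 1 M) above the reactant at its lowest located minimum at ωB97M-V/def2-TZVP//B3LYP-D3(BJ)/def2-SVP in the gas phase.

Then ask where the count starts. A second starting point brings a 15.3 kcal/mol barrier in electronic energy above the minimum at the reactant end of the path at ωB97M-V/def2-TZVP//B3LYP-D3(BJ)/def2-SVP in the gas phase.

Finally, where does the step lead?

The step ends with a 1.5 kcal/mol reaction energy in electronic energy between the minima at the two ends of the path at ωB97M-V/def2-TZVP//B3LYP-D3(BJ)/def2-SVP in the gas phase.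

The geometry level has a 2.2 kcal/mol reaction energy in electronic energy between the minima at the two ends of the path at B3LYP-D3(BJ)/def2-SVP in the gas phase.

The calculation also records a 1.4 kcal/mol reaction energy in electronic energy between the separate, relaxed molecules of the two sides at ωB97M-V/def2-TZVP//B3LYP-D3(BJ)/def2-SVP in the gas phase.

The blind forecast of 3.0 kcal/mol for the reaction energy in electronic energy between the separate, relaxed molecules of the two sides at ωB97M-V/def2-TZVP//B3LYP-D3(BJ)/def2-SVP in the gas phase lies 1.6 kcal/mol over the calculated value and counts as a hit.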